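`C[C:7]#[N+:4][O-:2].CC(C)/[CH:3]=[CH:8]/[N+](=O)[O-]`

A methyl group sits on C7, an isopropyl group on C3 and a nitro group on C8 in the reaction `C[C:7]#[N+:4][O-:2].CC(C)/[CH:3]=[CH:8]/[N+](=O)[O-]>>CC(C)[C@@H:3]1[C:7](C)=[N:4][O:2][C@H:8]1[N+](=O)[O-]`. In the partner that brings C7, a triple bond joins C7 to N4, and a single bond joins N4 to O2. N4 bears a formal positive charge and O2 a formal negative charge. In the other partner, a double bond joins C3 to C8, and each of these two carbons carries one hydrogen.

Which atoms become neighbours? The product has C7 bonded to C3 and O2 bonded to C8. The carbon with the methyl group is joined to the carbon with the isopropyl group, and the oxygen is joined to the carbon with the nitro group.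

What does the product look like? It holds a ring of five atoms, running C3, C7, N4, O2, C8 and back to C3. Oxygen and nitrogen stand side by side in this ring. The methyl group stays on C7, the isopropyl group on C3 and the nitro group on C8. C3 and C8 are stereocentres in the product, each with its one hydrogen, and both are drawn with a defined configuration.

Which bonds change? Two bonds form: C7-C3 and O2-C8. C3-C8 drops to a single bond, and C7-N4 drops to a double bond. N4-O2 is drawn as a single bond on both sides of the arrow.

What becomes of the formal charges? The drawn ring carries none at N4 and O2. The nitro group keeps its own pair of formal charges on both sides.

How many steps does this take? The calculation treats all these changes as one step, with one saddle point. At that saddle point the reacting atoms form a ring of five atoms.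

Each number in a solvent rests on single points at the gas-phase geometries, in electronic energy at B3LYP-D3(BJ)/def2-SVP, and is set against the gas phase; the barrier is counted from the complex of the two partners; up to 0.5 kcal/mol counts as about the same. The calculation finds a barrier of 18.6 kcal/mol in the gas phase. With the conductor-like model, acetonitrile lowers the barrier by 3.0 kcal/mol; toluene lowers it by 1.5 kcal/mol. With SMD, acetonitrile lowers the barrier by 2.7 kcal/mol; toluene lowers it by 0.7 kcal/mol. The two continuum models part most for toluene: SMD gives a barrier 0.8 kcal/mol higher than the conductor-like model.

By charge is meant the IAO charge. The labelled atoms are C7, N4 and O2 of the nitrile oxide and C3 and C8 of the alkene, and at them C7-C3 and O2-C8 form, C3-C8 drops to a single bond and C7-N4 drops to a double bond. The labelled atoms bear 0.11 e less charge, whatever its sign, at the transition state than at the reactant end of the path. Of every 100 of the 7,221 steps computed alike whose labelled atoms bear over 0.10 e less charge, signs aside, at the transition state, acetonitrile in the conductor-like model lowers the barrier in 31, leaves it about the same in 37 and raises it in 32: this step is one of the 31 with the lower barrier; in SMD acetonitrile lowers this step's barrier.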